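In `C/[C:3](=[CH:1]/[NH2:6])[CH:8]([NH2:9])[CH2:10]C>>[H]/[N:6]=[CH:1]/[C:3](C)=[CH:8]\[NH2:9].C[CH3:10]`, C10-H6 has to form, while N6-H6 and C8-C10 have to break. The bonds that change in this step: a carbon-hydrogen bond forms, a carbon-carbon bond breaks, a hydrogen-nitrogen bond breaks, a carbon-carbon single bond becomes a double bond, a carbon-nitrogen single bond becomes a double bond and a carbon-carbon double bond becomes a single bond; the members of its class, steps that start from one molecule, drawn from a public data set and recomputed here, share this pattern. For the class it counts which bonds change and which of them share an atom, nothing else in the molecule; no member has more than 9 non-hydrogen atoms.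

What does the reactant carry at these atoms? It is a single open chain with no ring. N6 is an amino group on C1, and H6 is one of its two hydrogens. C1 bears one further hydrogen and is double-bonded to C3. C3 bears a methyl group and is singly bonded to C8. C8 bears a hydrogen, the amino group N9 and C10, the methylene end of an ethyl group.

Where does H6 end up? It passes from N6 to C10. C10 parts from C8 in the same step, and the ethyl group leaves with H6 on it as ethane, `CC`.

What is new in the other product, `[H]/[N:6]=[CH:1]/[C:3](C)=[CH:8]\[NH2:9]`? N6-C1 rises to a double bond, C3-C1 drops to a single bond and C8-C3 rises to a double bond. N6 now bears one hydrogen, and C8 bears one hydrogen and N9.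

What do the reacting atoms form at the saddle point? Six of the seven named atoms form a ring there, and the other labelled atom lies outside it.

Barriers from the minimum at the reactant end of the path, in electronic energy, in the gas phase, on geometries optimised at B3LYP-D3(BJ)/def2-SVP. This step's barrier is 62.0 kcal/mol at M06-2X/def2-TZVP and 62.8 kcal/mol at ωB97M-V/def2-TZVP: it moves by +0.8 kcal/mol. Its class, 30 steps computed alike, has a median of +0.4 kcal/mol for that change, with eight of ten from -0.7 kcal/mol to +1.2 kcal/mol: this step lies inside that span. The class's median move is small, +0.4 kcal/mol, so it is the allowance that counts; for a next step of this class computed alike, add the class's median to its barrier at M06-2X/def2-TZVP and allow 1.1 kcal/mol either way for the barrier at ωB97M-V/def2-TZVP: it held in eight of ten or more of these steps. This step's own barriers, 62.0 kcal/mol at M06-2X/def2-TZVP and 62.8 kcal/mol at ωB97M-V/def2-TZVP, differ by 0.8 kcal/mol; with the median added the sum reads 62.4 kcal/mol and misses by 0.4 kcal/mol: within the allowance. This step belongs to the 30 steps counted.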